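`CS[C:1](=[S:9])[O:5][CH2:7][CH2:4]N(C)C(C)=O>>CS[C:1]([SH:9])=[O:5].CC(=O)N(C)[CH:4]=[CH2:7]`

`CS[C:1](=[S:9])[O:5][CH2:7][CH2:4]c1ncco1>>CS[C:1]([SH:9])=[O:5].c1coc([CH:4]=[CH2:7])n1`

Each of the two reactions drawn here, read from left to right, is a Chugaev elimination.

The one change between the two structures is the group on C4. In the acetyl(methyl)amino member, C4 carries a nitrogen that bears a methyl group and an acetyl group; in the oxazol-2-yl member, it carries a five-membered ring with one oxygen and one nitrogen, joined through the ring carbon between those two atoms. The rest of each starting material is a methyl xanthate: C1 holds a methylthio group, a double bond to S9 and a single bond to O5. O5 is bonded to C7, and C7 to C4, which bears H4. In both reactions, H4-S9 forms, while H4-C4 and C7-O5 break. C4-C7 rises to a double bond, O5-C1 rises to a double bond, and C1-S9 drops to a single bond. At the transition state, S9, C1, O5, C7, C4 and H4 form a ring of six atoms. The changed group sits directly on a reacting atom, the carbon that gives up H4. Both members give the same small product, in which C1 carries the methylthio group, a carbonyl oxygen O5 and a thiol sulfur S9. The second product is an alkene that keeps the changed group on C4: a vinyl amide from the acetyl(methyl)amino member, a vinyl oxazole from the oxazol-2-yl member.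

The zero of both barriers is the reactant at its lowest located minimum; a gap is called only where it is larger than 1.0 kcal/mol; both kinds of energy rest on the geometries computed at B3LYP-D3(BJ)/def2-SVP, and the harmonic frequencies are computed there too; every barrier below is computed at B3LYP-D3(BJ)/def2-SVP in the gas phase; 298.15 K and 1 atm, ideal gas, are the conditions of the free energies.

For the acetyl(methyl)amino member the barrier in electronic energy is 42.1 kcal/mol, for the oxazol-2-yl member it is 39.5 kcal/mol: the two lie 2.6 kcal/mol apart, and the oxazol-2-yl member has the lower barrier.

In free energy the calculation gives 35.6 kcal/mol for the acetyl(methyl)amino member and 33.4 kcal/mol for the oxazol-2-yl member: the two lie 2.2 kcal/mol apart, and the oxazol-2-yl member has the lower barrier.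

The barriers move by -6.5 kcal/mol for the acetyl(methyl)amino member and by -6.1 kcal/mol for the oxazol-2-yl member between electronic energy and free energy; the gap between the two, counted as the oxazol-2-yl member's barrier less the acetyl(methyl)amino member's, changes from -2.6 kcal/mol to -2.2 kcal/mol, by 0.4 kcal/mol.

For the 117 pairs counted in this class, which 137 reactions make up, the median size of a barrier's move is 5.1 kcal/mol, that of a gap's move 0.7 kcal/mol; 1.3 kcal/mol or less is the move of eight gaps in ten; where the gap is called in electronic energy, in 85 pairs, the order holds in free energy in 71, turns in none and is too close to call in 14; the count takes in this pair too.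

Turning to a further pair of the class, the estimate of the gap in free energy is the gap in electronic energy, to within 1.3 kcal/mol in eight cases of ten; a single barrier is another matter: its median move, 5.1 kcal/mol, is at least twice the gap's, 0.7 kcal/mol; how true the harmonic treatment is lies outside these numbers.

This pair's own move of the gap, 0.4 kcal/mol, lies within the 1.3 kcal/mol that covers eight cases of ten; the order of the two holds, with the oxazol-2-yl member the lower in electronic energy as in free energy.

How often such an estimate holds was counted on some computed cases of the class; for further cases it may hold less often.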